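`NN1C=[C:7](N)[C:6]1(N)[N:9]=[C:13]=O>>Nn1c[c:7](N)[c:13](=O)[n:9][c:6]1N` is the first reaction of this discussion, and `C/[C:2](O)=[C:4](\N)[O:1][OH:5]>>C[C@H:2](O)/[C:4](N)=[O+:1]\[O-:5]` is the second. They share no molecule, and each is taken up on its own terms before the two are set side by side.

What goes into the first reaction is `NN1C=[C:7](N)[C:6]1(N)[N:9]=[C:13]=O`, one molecule built on a ring of four atoms. The ring holds one nitrogen and three carbons. The ring nitrogen bears an amino group, so a nitrogen-nitrogen bond hangs on the ring. Next to it stands a carbon with one hydrogen, drawn with a double bond to C7, and C7 bears an amino group of its own. C6 completes the ring between C7 and the ring nitrogen. C6 is drawn with four single bonds: to C7, to the ring nitrogen, to a third amino group, and to N9. N9 is the nitrogen of an isocyanate group, in which N9 is drawn with a double bond to C13 and C13 with a double bond to the terminal oxygen. Three amino groups and one hydrogen on a ring carbon make seven bonds to hydrogen by count, and none of them is among the bonds that change.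

Two bonds of the skeleton change as drawn. C13-C7 forms, and C6-C7 breaks. C7 leaves C6 and ends on the isocyanate carbon, while C6 remains tied to N9 and N9 to C13. The reacting atoms are C7, C6, N9 and C13, and at the transition state they form a ring of four atoms. For the skeleton the outcome is that N9 and C13 are taken in between C6 and C7. The product `Nn1c[c:7](N)[c:13](=O)[n:9][c:6]1N` is a ring of six atoms. Going round it one meets the nitrogen with its amino group, the carbon with its hydrogen, then C7, C13, N9 and C6. The oxygen that ended the isocyanate group is now the oxygen of a ring carbonyl on C13. All three amino groups are where they were: on the ring nitrogen, on C7 and on C6. New at the end are the six-membered ring and the carbonyl group within it; gone are the four-membered ring and the free isocyanate group.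

All barriers here stand at ωB97M-V/def2-TZVP on geometries from B3LYP-D3(BJ)/def2-SVP in the gas phase; each barrier is counted from the minimum at the reactant end of the path. A frequency calculation at B3LYP-D3(BJ)/def2-SVP gives the zero-point and thermal terms; the temperature is 298.15 K. The barrier of the first reaction, kind by kind, in kcal/mol: 30.5 (electronic energy), 29.6 (with zero-point energy), 29.1 (enthalpy), 31.1 (free energy, harmonic, 1 atm), 30.4 (free energy, low modes after Grimme, 1 M).

What goes into the second reaction is `C/[C:2](O)=[C:4](\N)[O:1][OH:5]`, an open chain. Its centre is the double bond between C2 and C4. C2 bears a methyl group and a hydroxyl group. C4 bears an amino group and a hydroperoxy group, bound through O1; O1 is tied to O5, and O5 holds H5. The bonds to hydrogen are three in the methyl group, one in the hydroxyl group, two in the amino group and one at the end of the hydroperoxy group, seven by count.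

C2-H5 forms, and O5-H5 breaks. H5 goes from the outer oxygen of the hydroperoxy group to the carbon that bears the methyl and hydroxyl groups. C4-C2 drops to a single bond, and C4-O1 rises to a double bond. The oxygen-oxygen bond is drawn single on both sides. In the product `C[C@H:2](O)/[C:4](N)=[O+:1]\[O-:5]`, C2 has four single bonds, to the methyl group, the hydroxyl group, the former H5 and C4, and it is drawn as a stereocentre. C4 keeps its amino group. O1 carries a formal positive charge and O5 a formal negative one, where the starting molecule is drawn with no formal charge at all. New at the end are the carbon-hydrogen bond at C2, the carbon-oxygen double bond and the pair of charges; gone are the carbon-carbon double bond and the hydroperoxy hydrogen.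

The second reaction's barrier in kcal/mol: electronic energy 31.4; with zero-point energy 29.0; enthalpy 28.4; free energy (harmonic, 1 atm) 29.9; free energy (low modes after Grimme, 1 M) 29.7. A move of the standard state from 1 atm to 1 M changes neither free-energy barrier: one species goes in and one saddle point comes out in each reaction. The low modes' treatment after Grimme moves the first reaction's barrier by -0.7 and the second's by -0.2 kcal/mol in the last step, apart from the standard state.

Read off the drawings, the two have several things in common. In each, one bond forms and one breaks, an atom moves from one neighbour to another within a single molecule, and the starting molecule counts seven bonds to hydrogen. They part in much else. One starts from a ring and ends in a wider ring, the other is a chain throughout. One moves a carbon, the other a hydrogen. One product is drawn uncharged, the other with two formal charges. The calculations add that one or more of the bonds that form or break in the second reaction end at a hydrogen atom, in the first reaction none does; both start from one molecule and end as one.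

For the migration of C7 from C6 to C13, -0.9 kcal/mol is the first reaction's zero-point step; the 2,894 reactions from one molecule with no hydrogen among the atoms whose bonds form or break, whose changing bonds close a ring of four, have a median of -1.9, with the first tenth at -3.3 and the last at -0.8 kcal/mol: it lies between the two tenths. On the shift of H5 from O5 to C2 the calculations say that among the 107 reactions from one molecule, where a hydrogen goes from oxygen to carbon, the zero-point step has a median of -4.3 and its first and last tenth at -5.5 and -3.0 kcal/mol: the second reaction's, -2.4 kcal/mol, lies above the last. Between the carbon shift and the hydrogen shift, with zero-point energy the second reaction's barrier changes by -2.4 and the first reaction's by -0.9 kcal/mol: the lower step, by 1.5 kcal/mol, is the second reaction's. Each starting molecule has seven bonds to hydrogen as drawn, and O5-H5 is the one among them that breaks; the first reaction has seven modes above 2,500 cm-1 in the reactant and seven at the saddle point; the second has seven and six; in both the first count equals the number of bonds to hydrogen atoms; O5-H5, the one bond to hydrogen that breaks in the second reaction, stands beside one such mode that is missing at its saddle point; the first reaction has no bond to hydrogen that breaks and keeps every such mode. For the carbon shift and the hydrogen shift in turn, of the two zero-point steps the modes above 2,500 cm-1 give +0.2 in the first reaction and -5.0 kcal/mol in the second, 5.2 kcal/mol apart, the lower in the second reaction; all other modes together give -1.1 in the first and +2.6 kcal/mol in the second. In the present pair, one shift of carbon and one of hydrogen, the zero-point step is the lower where a hydrogen is among the atoms whose bonds form or break, as in 79 of 100 pairs of this kind. The modes above 2,500 cm-1 are the stretches of the bonds to hydrogen; in the second reaction the hydrogen whose bond breaks has no such stretch at the saddle point, and that stretch's zero-point energy comes off the barrier. Across the two rearrangements, in electronic energy and in free energy (low modes after Grimme, 1 M) alike the two barriers lie within 1.0 kcal/mol of each other.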